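Notes to self on the step `[H]/[N:2]=[C:7](/[CH:4]=[C:1](/C)[C:6](C)=[CH2:8])[NH2:5]>>C[C:6]1([NH2:5])[CH2:8][C:1]1(C)[CH:4]=[C:7]=[NH:2]`.

Start with what is drawn in the reactant `[H]/[N:2]=[C:7](/[CH:4]=[C:1](/C)[C:6](C)=[CH2:8])[NH2:5]`. C7 is the amidine carbon: it carries the imine nitrogen N2, which bears a hydrogen, and the amino group N5. C7 is joined to C4, and C4 is double-bonded to C1. C1 carries a methyl group and is linked to C6. C6 also carries a methyl group and is double-bonded to the terminal methylene C8. So the chain is a methyl-substituted butadiene unit with the amidine hanging on the C4 end.

Now the product `C[C:6]1([NH2:5])[CH2:8][C:1]1(C)[CH:4]=[C:7]=[NH:2]`. C1, C6 and C8 make up a three-membered carbon ring as drawn. The amino group N5 now sits on C6, next to that carbon's methyl group. C4, C7 and N2 are left as a cumulated chain attached to C1.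

Reading the two drawings against each other: C1-C8 forms, and that closes the small ring. C6-N5 forms and C7-N5 breaks, so the amino group moves from the amidine carbon to C6. C6-C8 drops to a single bond, and C1-C4 drops to a single bond. C7-C4 rises to a double bond.

Shape of the saddle point: six of the seven labelled atoms form a ring there, and a bond that changes only in its computed order, not in the drawing, lies outside that ring.

Questions I want answered. How high is the barrier for moving the amino group and closing the ring in the same step? What does the reaction energy come to? And how far does the barrier differ when the same geometries, saddle point plus the minima on either side, are re-evaluated at the other levels?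

Convention for everything below: the level is B3LYP-D3(BJ)/def2-SVP in the gas phase and the energies are given in electronic energy, unless something else is named; a barrier is counted from the minimum at the reactant end of the path.

At the geometry's own level the step has a barrier of 62.1 kcal/mol in electronic energy above the minimum at the reactant end of the path at B3LYP-D3(BJ)/def2-SVP in the gas phase. For the two end points I get a reaction energy of 27.4 kcal/mol in electronic energy between the minima at the two ends of the path at B3LYP-D3(BJ)/def2-SVP in the gas phase.

All four levels side by side: on the geometries optimised at B3LYP-D3(BJ)/def2-SVP, the saddle point's and those of the minima on both sides, the barrier in electronic energy above the minimum at the reactant end of the path in the gas phase comes to 62.1 kcal/mol at B3LYP-D3(BJ)/def2-SVP, 62.9 kcal/mol at B3LYP/def2-SVP, 62.2 kcal/mol at M06-2X/def2-TZVP and 62.4 kcal/mol at ωB97M-V/def2-TZVP.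

Now one at a time, beginning with the level that keeps the basis set of the geometry. As for the shift, going from B3LYP-D3(BJ)/def2-SVP to B3LYP/def2-SVP//B3LYP-D3(BJ)/def2-SVP, in electronic energy in the gas phase, moves the barrier, counted from the minimum at the reactant end of the path, by 0.8 kcal/mol, which counts as about the same. Its end points give a reaction energy of 27.1 kcal/mol in electronic energy between the minima at the two ends of the path at B3LYP/def2-SVP//B3LYP-D3(BJ)/def2-SVP in the gas phase.

Next, the two levels with the other basis set. Going from B3LYP-D3(BJ)/def2-SVP to M06-2X/def2-TZVP//B3LYP-D3(BJ)/def2-SVP, in electronic energy in the gas phase, moves the barrier, counted from the minimum at the reactant end of the path, by 0.1 kcal/mol, which counts as about the same. This level yields a reaction energy of 23.0 kcal/mol in electronic energy between the minima at the two ends of the path at M06-2X/def2-TZVP//B3LYP-D3(BJ)/def2-SVP in the gas phase.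

For the remaining level, going from B3LYP-D3(BJ)/def2-SVP to ωB97M-V/def2-TZVP//B3LYP-D3(BJ)/def2-SVP, in electronic energy in the gas phase, moves the barrier, counted from the minimum at the reactant end of the path, by 0.4 kcal/mol, which counts as about the same. Between the end points the calculation finds a reaction energy of 24.6 kcal/mol in electronic energy between the minima at the two ends of the path at ωB97M-V/def2-TZVP//B3LYP-D3(BJ)/def2-SVP in the gas phase.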